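Start with what is drawn. In `COc1ccc([C:1]#[N+:9][CH2-:6])cc1` the methoxyphenyl ring sits on C1, and C1 is bonded to N9, which carries the formal positive charge. The other neighbour of N9 is C6, a bare methylene end with the formal negative charge. In `NC(=O)[CH:4]=[CH2:8]` the amide group sits on C4, and C4 is double-bonded to C8, a terminal methylene with only hydrogens on it. So each molecule brings one substituted and one unsubstituted reacting carbon: C1 and C6 on one side, C4 and C8 on the other.

Two pairings are possible, and each makes two new bonds. Either product holds a five-membered ring. In both, C4-C8 drops to a single bond and C1-N9 drops from a triple to a double bond. The substituted carbon at substituted carbon path joins C1 to C4 and C6 to C8: `COc1ccc([C:1]#[N+:9][CH2-:6])cc1.NC(=O)[CH:4]=[CH2:8]>>COc1ccc([C:1]2=[N:9][CH2:6][CH2:8][C@@H:4]2C(N)=O)cc1`. Its product, `COc1ccc([C:1]2=[N:9][CH2:6][CH2:8][C@@H:4]2C(N)=O)cc1`, has the amide-bearing carbon bonded straight to C1. The substituted carbon at unsubstituted carbon path joins C1 to C8 and C6 to C4: `COc1ccc([C:1]#[N+:9][CH2-:6])cc1.NC(=O)[CH:4]=[CH2:8]>>COc1ccc([C:1]2=[N:9][CH2:6][C@H:4](C(N)=O)[CH2:8]2)cc1`. In its product, `COc1ccc([C:1]2=[N:9][CH2:6][C@H:4](C(N)=O)[CH2:8]2)cc1`, the ring methylene C8 stands between C1 and the amide-bearing C4.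

What would one expect from the structures alone? The forecaster reasoned that the highest occupied orbital of the methoxyphenyl molecule would sit mainly on C1. It reasoned that the amide group would polarise the alkene and concentrate its lowest empty orbital on C8. The main orbital match would then pair C1 with C8, and the smaller coefficients would pair C6 with C4. The forecaster argued that joining C1 to C4 would also bring the methoxyphenyl ring and the amide group into the same region. The forecaster judged that meeting C4 would cost the small C6 end little. The forecaster thought that orbitals and space both pointed to C8 as the partner of C1. The forecaster expected that the path forming C1-C8 and C6-C4 would have the lower barrier. The forecaster guessed a figure for the gap between the two barriers as well.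

For the energies, the level is ωB97M-V/def2-TZVP//B3LYP-D3(BJ)/def2-SVP in the gas phase and the energies are given in electronic energy, unless something else is named; a barrier is counted from the separated molecules. The blind forecast that the substituted carbon at unsubstituted carbon path would have the lower barrier holds: the barrier in electronic energy above the separated molecules at ωB97M-V/def2-TZVP//B3LYP-D3(BJ)/def2-SVP in the gas phase on the substituted carbon at substituted carbon path, 0.5 kcal/mol, is higher than that on the substituted carbon at unsubstituted carbon path, -0.7 kcal/mol. On the size of the split, the blind forecast of 2.5 kcal/mol for the gap by which the substituted carbon at unsubstituted carbon path would lie below the other, both barriers taken in electronic energy above the separated molecules at ωB97M-V/def2-TZVP//B3LYP-D3(BJ)/def2-SVP in the gas phase, came out 1.3 kcal/mol too large, which counts as a hit.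

Next, the geometry of each saddle point. For any talk of how far a bond has changed, the bond orders are of Wiberg's kind, in the IAO basis, at B3LYP-D3(BJ)/def2-SVP. Take the substituted carbon at substituted carbon path, where C1 meets C4 and C6 meets C8. C1-C4 at the transition state of the substituted carbon at substituted carbon path, 2.56 Å, is longer than C6-C8, 2.39 Å. In the bond orders of this structure, C1-C4 stands at 15% of its change in bond order at the transition state of the substituted carbon at substituted carbon path, and C6-C8 stands at 24% of its change in bond order.

Now swap the pairing. On the substituted carbon at unsubstituted carbon path, C1 meets C8 and C6 meets C4. C1-C8 at the transition state of the substituted carbon at unsubstituted carbon path, 2.36 Å, is shorter than C6-C4, 2.74 Å. The bond orders here: C1-C8 stands at 22% of its change in bond order at the transition state of the substituted carbon at unsubstituted carbon path, and C6-C4 stands at 13% of its change in bond order.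

Now the two barriers side by side: the barrier in electronic energy above the separated molecules at ωB97M-V/def2-TZVP//B3LYP-D3(BJ)/def2-SVP in the gas phase of the substituted carbon at unsubstituted carbon path lies 1.2 kcal/mol below that of the substituted carbon at substituted carbon path. The substituted carbon at unsubstituted carbon path is favoured over the substituted carbon at substituted carbon path, of the paths computed.

As for position along the reaction coordinate, the transition state is early in both paths. What about the two products? The reaction energy in electronic energy between the separate, relaxed molecules of the two sides at ωB97M-V/def2-TZVP//B3LYP-D3(BJ)/def2-SVP in the gas phase on the substituted carbon at substituted carbon path, -78.4 kcal/mol, and that on the substituted carbon at unsubstituted carbon path, -77.9 kcal/mol, are about the same. One more check on the barriers, with the functional of the geometries: the barrier in electronic energy above the separated molecules at B3LYP-D3(BJ)/def2-SVP in the gas phase on the substituted carbon at substituted carbon path, -3.4 kcal/mol, and that on the substituted carbon at unsubstituted carbon path, -3.4 kcal/mol, are about the same.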